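`c1csc([C:5]#[N+:6][O-:2])c1.O=C1CC[CH:7]=[C:4]1Br`

The ring in which the bonds change has five atoms, O2, N6, C5, C7 and C4, and the step is drawn as `c1csc([C:5]#[N+:6][O-:2])c1.O=C1CC[CH:7]=[C:4]1Br>>O=C1CC[C@H:7]2[C:5](c3cccs3)=[N:6][O:2][C@@:4]12Br`. The step drawn here, read from left to right, is a 1,3-dipolar cycloaddition of a nitrile oxide to an alkene. Partner A is `[O-:2][N+:6]#[C:5]c1cccs1`, which bears O2, C5 and N6, and partner B is `O=C1CC[CH:7]=[C:4]1Br`, which bears C4 and C7. In partner A, C5 carries the thiophene ring and is triply bonded to N6, which carries O2; N6 bears the formal positive charge and O2 the formal negative one. In partner B, C4 and C7 are the two ends of the double bond in a five-membered ring ketone. C4 carries bromine and is joined to the carbonyl carbon, whereas C7 carries a hydrogen and is joined to a ring methylene.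

Two bonds form, C5-C7 and O2-C4, and the drawing shows none breaking. C7-C4 drops to a single bond, and the triple bond C5-N6 becomes a double bond in the product. With C4 and C7 so differently substituted, do the two new bonds grow at the same pace? Which has come further at the transition state, and does the path pass through an intermediate?

The optimised structure of the saddle point has 2.08 Å for C5-C7 and 2.40 Å for O2-C4 at the transition state. The path closes with a C5-C7 distance of 1.51 Å at the product end of the path and an O2-C4 distance of 1.42 Å. How far has each bond come in its bonding? Here, charges are IAO charges and bond orders are Wiberg bond orders in the IAO basis, at B3LYP-D3(BJ)/def2-SVP. C5-C7 stands at 37% of its change in bond order at the transition state, and O2-C4 stands at 18% of its change in bond order. Along the path C5-C7 changes before O2-C4, and the path has a single stage. For the two drawn multiple bonds, the saddle point carries a bond order of 1.98 for C5-N6 at the transition state and a bond order of 1.49 for C7-C4. On the position of this point along the path, the saddle point is early.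

How high does the path climb? For all energies, unless the sentence names something else, read every energy as free energy (low modes after Grimme, 1 M) at ωB97M-V/def2-TZVP on geometries from B3LYP-D3(BJ)/def2-SVP in the gas phase and every barrier as measured from the separated molecules. The calculation gives a 26.8 kcal/mol barrier in free energy (low modes after Grimme, 1 M) above the separated molecules at ωB97M-V/def2-TZVP//B3LYP-D3(BJ)/def2-SVP in the gas phase. What does it cost to bend each partner into shape? The electronic distortion energy of partner A at B3LYP-D3(BJ)/def2-SVP in the gas phase, 19.4 kcal/mol, is larger than that of partner B, 6.7 kcal/mol. The 19.4 kcal/mol of electronic energy to distort partner A, the 6.7 kcal/mol of electronic energy to distort partner B and the electronic interaction energy of -17.0 kcal/mol between them add up to the barrier of 9.1 kcal/mol in electronic energy above the separated molecules at B3LYP-D3(BJ)/def2-SVP in the gas phase.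

Which partner gives electrons to the other? The saddle point carries a net charge of 0.01 e on partner A at the transition state and a net charge of -0.01 e on partner B at the transition state. Between the frontier orbitals, the gap from the HOMO of partner A to the LUMO of partner B at B3LYP-D3(BJ)/def2-SVP, 4.6 eV, is smaller than the gap from the HOMO of partner B to the LUMO of partner A at B3LYP-D3(BJ)/def2-SVP, 5.3 eV.

Where does the step end? The computed path finishes with a reaction energy of -29.0 kcal/mol in free energy (low modes after Grimme, 1 M) between the separate, relaxed molecules of the two sides at ωB97M-V/def2-TZVP//B3LYP-D3(BJ)/def2-SVP in the gas phase.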